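Look first at what sits on the reacting atoms of `CN(C)C(=O)[N-:9]/[N+:4](C)=[N:7]/C`. N9 carries the dimethylamide group and a formal negative charge. N4, in the middle, carries a methyl group and a formal positive charge, and N7, at the other end, carries a methyl group too. Now the partner, `FC(F)(F)[C:5]#[CH:6]`. What stands on its two alkyne carbons? C5 bears the trifluoromethyl group and C6 bears a hydrogen atom, so the two ends of the triple bond are different.

What do these two make? The product is `CN(C)C(=O)[N:9]1[N:4](C)[N:7](C)[C:5](C(F)(F)F)=[CH:6]1`, a five-membered ring with no formal charge left in the drawing. As drawn, from left to right, this step is a 1,3-dipolar cycloaddition of an azimine to an alkyne. Which nitrogen meets which carbon? Read the labels in the product: N7 is bonded to C5, and N9 is bonded to C6. So N7-C5 forms and N9-C6 forms. Two more changes can be read off the drawing: N7-N4 drops to a single bond, and C5-C6 drops to a double bond.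

Where do the geometries come from? The saddle point and the minima on both sides were optimised at B3LYP-D3(BJ)/def2-SVP, and every other level here is a single point on those geometries. At the saddle point, the reacting atoms form a ring of five atoms. So how high is the barrier to reach it, and how far does that number differ from level to level? Those are the open questions, and they need a convention: energies are given in electronic energy at B3LYP-D3(BJ)/def2-SVP in the gas phase, unless something else is named, and a barrier is counted from the separated molecules.

Begin with the level of the geometry. The calculation gives a 3.4 kcal/mol barrier in electronic energy above the separated molecules at B3LYP-D3(BJ)/def2-SVP in the gas phase. The first single point puts a 4.8 kcal/mol barrier in electronic energy above the separated molecules at M06-2X/6-31G(d)//B3LYP-D3(BJ)/def2-SVP in the gas phase on the same step. Next in line comes a 5.9 kcal/mol barrier in electronic energy above the separated molecules at ωB97X-D/def2-SVP//B3LYP-D3(BJ)/def2-SVP in the gas phase. The last single point gives this saddle point an 8.6 kcal/mol barrier in electronic energy above the separated molecules at ωB97X-D/6-311+G(d,p)//B3LYP-D3(BJ)/def2-SVP in the gas phase.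

And what about the far side of the step, the product? Take the levels in the same order. The geometry's own level has a reaction energy in electronic energy between the separate, relaxed molecules of the two sides at B3LYP-D3(BJ)/def2-SVP in the gas phase that comes to -64.8 kcal/mol. Then you meet a reaction energy in electronic energy between the separate, relaxed molecules of the two sides at M06-2X/6-31G(d)//B3LYP-D3(BJ)/def2-SVP in the gas phase that comes to -69.1 kcal/mol. Next stands a reaction energy in electronic energy between the separate, relaxed molecules of the two sides at ωB97X-D/def2-SVP//B3LYP-D3(BJ)/def2-SVP in the gas phase that comes to -72.0 kcal/mol. The last entry in the series is a reaction energy in electronic energy between the separate, relaxed molecules of the two sides at ωB97X-D/6-311+G(d,p)//B3LYP-D3(BJ)/def2-SVP in the gas phase that comes to -65.0 kcal/mol.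

Now go back to the barrier and ask how large each shift is, level by level. Set against B3LYP-D3(BJ)/def2-SVP, M06-2X/6-31G(d)//B3LYP-D3(BJ)/def2-SVP raises the barrier, counted from the separated molecules, by 1.4 kcal/mol, both in electronic energy in the gas phase. Next, set against B3LYP-D3(BJ)/def2-SVP, ωB97X-D/def2-SVP//B3LYP-D3(BJ)/def2-SVP raises the barrier, counted from the separated molecules, by 2.6 kcal/mol, both in electronic energy in the gas phase. And for the final level, set against B3LYP-D3(BJ)/def2-SVP, ωB97X-D/6-311+G(d,p)//B3LYP-D3(BJ)/def2-SVP raises the barrier, counted from the separated molecules, by 5.3 kcal/mol, both in electronic energy in the gas phase.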